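The bonds to make and to unmake in `C/[CH:3]=[C:2](\N)[N:7]=[C:5]=O>>C[CH:3]1[C:5](=O)[N:7]=[C:2]1N` are these: C3-C5 has to be made, and C2-C3, C2-N7 and N7-C5 have to change their order. The steps of one class all share one pattern of changing bonds between the same elements; in this step a carbon-carbon bond forms, a carbon-nitrogen single bond becomes a double bond, a carbon-carbon double bond becomes a single bond and a carbon-nitrogen double bond becomes a single bond; the members are steps that start from one molecule, taken from a public data set and computed anew. Membership goes by the changing bonds and by which of them share an atom, not by what else the molecule bears; the largest member has 10 non-hydrogen atoms.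

What are you looking at on the left? It is an open chain. C3 carries a methyl group and one hydrogen and is doubly bonded to C2. C2 carries an amino group and is singly bonded to N7. N7 is the nitrogen of an isocyanate group, doubly bonded to C5, and C5 is doubly bonded to the oxygen at the end of the chain.

Which atoms does the new bond join? You can trace it along the chain: C3 and C5 stand three bonds apart, by way of C2 and N7, and C3-C5 is the new bond. In the same step, C2-C3 drops to a single bond, C2-N7 rises to a double bond, and N7-C5 drops to a single bond.

And what do you get on the right? You get a four-membered ring of three carbons and one nitrogen. In it, C3 is a saturated carbon with its methyl group and hydrogen, C5 is a carbonyl carbon, and C2 is the carbon with the amino group.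

Both barriers are electronic energies in the gas phase, counted from the minimum at the reactant end of the path, on geometries from B3LYP-D3(BJ)/def2-SVP. The barrier of this step: 28.0 kcal/mol at M06-2X/def2-TZVP; 25.5 kcal/mol at ωB97M-V/def2-TZVP; the move, -2.5 kcal/mol. Its class, 289 steps computed alike, has a median of -2.1 kcal/mol for that change, with eight of ten from -2.8 kcal/mol to -1.5 kcal/mol: this step lies inside that span. The barrier at ωB97M-V/def2-TZVP of a next step computed alike is estimated by its barrier at M06-2X/def2-TZVP with the class's median added, give or take 0.7 kcal/mol: of the steps counted, eight of ten or more bear that out. Two distances for this step: 2.5 kcal/mol between its barriers at M06-2X/def2-TZVP and at ωB97M-V/def2-TZVP as they stand, 0.4 kcal/mol once the median is added (25.9 kcal/mol): the latter is within the allowance. The 289 steps counted include this step.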